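The groups on and next to the reacting atoms can be read from `CC(=O)O[C@H]1C(C)(C)[C@H:4]2[C:5](=O)[O:2][C@@H:9]1[CH:3]=[CH:8]2>>O=[C:5]=[O:2].CC(=O)O[C@H]1C(C)(C)[CH:4]=[CH:8][CH:3]=[CH:9]1`. C5 is a lactone carbonyl carbon, bonded to C4 and to the bridging oxygen O2, and O2 is bonded to C9. C4 has the carbon with two methyl groups as its neighbour, and C9 has the carbon bearing the acetoxy group as its neighbour. C3 and C8 share the double bond, with C3 bonded to C9 and C8 bonded to C4. As drawn, C4-C5 breaks, C9-O2 breaks, C4-C8, C3-C9 and C5-O2 rise to double bonds, C8-C3 drops to a single bond, and `O=C=O` departs from the diene `CC(=O)O[C@@H]1C=CC=CC1(C)C`.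

The step drawn here, read from left to right, is a retro-Diels-Alder loss of carbon dioxide from the bicyclic adduct of a 2-pyrone and an alkene.

The forecaster reasoned that both sigma bonds would break in one concerted transition state. It judged that the bridged lactone and the conjugated product diene would make this barrier easier to cross than that of an unactivated lactone. The forecaster expected a very stable small molecule and a conjugated diene to carry the reaction energy below zero. It reasoned that this gain would be set against the loss of two sigma bonds.

How high is the climb? The level is ωB97M-V/def2-TZVP//B3LYP-D3(BJ)/def2-SVP in the gas phase and the energies are given in electronic energy, unless something else is named; a barrier is counted from the reactant at its lowest located minimum. For this saddle point the calculation gives a barrier in electronic energy above the reactant at its lowest located minimum at ωB97M-V/def2-TZVP//B3LYP-D3(BJ)/def2-SVP in the gas phase that comes to 39.8 kcal/mol. The blind forecast of 34.0 kcal/mol for the barrier in electronic energy above the reactant at its lowest located minimum at ωB97M-V/def2-TZVP//B3LYP-D3(BJ)/def2-SVP in the gas phase lies 5.8 kcal/mol under the calculated value.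

The quoted figure depends on the kind of energy. With zero-point energy included, the same saddle point stands at a barrier in electronic energy with zero-point energy above the reactant at its lowest located minimum at ωB97M-V/def2-TZVP//B3LYP-D3(BJ)/def2-SVP in the gas phase that comes to 37.2 kcal/mol. The next kind gives a barrier in enthalpy above the reactant at its lowest located minimum at ωB97M-V/def2-TZVP//B3LYP-D3(BJ)/def2-SVP in the gas phase that comes to 37.5 kcal/mol. The calculation continues with a barrier in free energy (harmonic, 1 atm) above the reactant at its lowest located minimum at ωB97M-V/def2-TZVP//B3LYP-D3(BJ)/def2-SVP in the gas phase that comes to 37.0 kcal/mol. Treating the low modes differently gives a barrier in free energy (low modes after Grimme, 1 atm) above the reactant at its lowest located minimum at ωB97M-V/def2-TZVP//B3LYP-D3(BJ)/def2-SVP in the gas phase that comes to 36.9 kcal/mol.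

The standard state of a dissolved substance is the reference concentration to which its free energy is referred. Referred to that concentration, the harmonic treatment gives a barrier in free energy (harmonic, 1 M) above the reactant at its lowest located minimum at ωB97M-V/def2-TZVP//B3LYP-D3(BJ)/def2-SVP in the gas phase that comes to 37.0 kcal/mol. The Grimme treatment gives a barrier in free energy (low modes after Grimme, 1 M) above the reactant at its lowest located minimum at ωB97M-V/def2-TZVP//B3LYP-D3(BJ)/def2-SVP in the gas phase that comes to 36.9 kcal/mol.

The level of theory comes next. On the geometries optimised at B3LYP-D3(BJ)/def2-SVP, the saddle point's and those of the minima on both sides, the barrier in electronic energy above the reactant at its lowest located minimum in the gas phase comes to 32.9 kcal/mol at B3LYP-D3(BJ)/def2-SVP, 36.4 kcal/mol at PBE0-D3(BJ)/def2-TZVP, 37.3 kcal/mol at ωB97X-D/6-311+G(d,p), 38.0 kcal/mol at ωB97X-D/def2-TZVP and 39.8 kcal/mol at ωB97M-V/def2-TZVP. Against the geometry's own level, going from B3LYP-D3(BJ)/def2-SVP to PBE0-D3(BJ)/def2-TZVP//B3LYP-D3(BJ)/def2-SVP, in electronic energy in the gas phase, raises the barrier, counted from the reactant at its lowest located minimum, by 3.5 kcal/mol. Likewise, going from B3LYP-D3(BJ)/def2-SVP to ωB97X-D/6-311+G(d,p)//B3LYP-D3(BJ)/def2-SVP, in electronic energy in the gas phase, raises the barrier, counted from the reactant at its lowest located minimum, by 4.4 kcal/mol. The third comparison is that going from B3LYP-D3(BJ)/def2-SVP to ωB97X-D/def2-TZVP//B3LYP-D3(BJ)/def2-SVP, in electronic energy in the gas phase, raises the barrier, counted from the reactant at its lowest located minimum, by 5.1 kcal/mol.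

Continuum solvent models come last. Going from the gas phase to a conductor-like polarizable continuum model of acetonitrile at B3LYP-D3(BJ)/def2-SVP, in electronic energy, lowers the barrier, counted from the reactant at its lowest located minimum, by 2.0 kcal/mol, and going from the gas phase to the SMD (solvation model based on density) continuum model of acetonitrile at B3LYP-D3(BJ)/def2-SVP, in electronic energy, lowers the barrier, counted from the reactant at its lowest located minimum, by 1.6 kcal/mol. Going from the gas phase to a conductor-like polarizable continuum model of toluene at B3LYP-D3(BJ)/def2-SVP, in electronic energy, moves the barrier, counted from the reactant at its lowest located minimum, by 1.0 kcal/mol, which counts as about the same, and going from the gas phase to the SMD (solvation model based on density) continuum model of toluene at B3LYP-D3(BJ)/def2-SVP, in electronic energy, moves the barrier, counted from the reactant at its lowest located minimum, by 0.7 kcal/mol, which counts as about the same.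

The step leads to carbon dioxide and the diene. The path ends at a reaction energy in electronic energy between the minima at the two ends of the path at ωB97M-V/def2-TZVP//B3LYP-D3(BJ)/def2-SVP in the gas phase that comes to -6.5 kcal/mol. The same ends give a reaction energy in electronic energy between the minima at the two ends of the path at B3LYP-D3(BJ)/def2-SVP in the gas phase that comes to -11.1 kcal/mol. The separate molecules give a reaction energy in electronic energy between the separate, relaxed molecules of the two sides at ωB97M-V/def2-TZVP//B3LYP-D3(BJ)/def2-SVP in the gas phase that comes to -1.3 kcal/mol. For the overall balance, the blind forecast of -15.0 kcal/mol for the reaction energy in electronic energy between the separate, relaxed molecules of the two sides at ωB97M-V/def2-TZVP//B3LYP-D3(BJ)/def2-SVP in the gas phase lies 13.7 kcal/mol under the calculated value.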